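`CC(C)[C:8]1=[CH:3][C:2](=O)[C@@H:1]1[Si](C)(C)C`

The reactant carries a four-membered ring with a carbonyl group in it. C1 bears a trimethylsilyl group and one hydrogen and sits next to the carbonyl carbon C2. C8 bears an isopropyl group and is doubly bonded to C3, which bears one hydrogen. The reaction as drawn is `CC(C)[C:8]1=[CH:3][C:2](=O)[C@@H:1]1[Si](C)(C)C>>CC(C)/[C:8]([CH:3]=[C:2]=O)=[CH:1]\[Si](C)(C)C`. C2-C1 breaks, C2-C3 rises to a double bond, C8-C1 gains double-bond character and C3-C8 drops to a single bond. As drawn, from left to right, this step is an electrocyclic ring opening of a cyclobutenone to a vinylketene.

The forecaster reasoned that the silyl group on C1 would feed electron density into the breaking bond. The forecaster expected a barrier somewhat below that of an unsubstituted cyclobutenone. The forecaster reasoned that opening the four-membered ring should push the energy down. It argued that the ketene would be a comparatively high-energy group and that the conjugated cyclic enone would be costly to lose. The forecaster concluded that the opening would be close to thermoneutral and very slightly uphill.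

For what follows, energies are given in electronic energy at ωB97M-V/def2-TZVP//B3LYP-D3(BJ)/def2-SVP in the gas phase, unless something else is named, and a barrier is counted from the reactant at its lowest located minimum. The climb itself, in the calculation, comes out as a barrier in electronic energy above the reactant at its lowest located minimum at ωB97M-V/def2-TZVP//B3LYP-D3(BJ)/def2-SVP in the gas phase that comes to 28.9 kcal/mol. Concerning the height of that climb, the blind forecast of 25.0 kcal/mol for the barrier in electronic energy above the reactant at its lowest located minimum at ωB97M-V/def2-TZVP//B3LYP-D3(BJ)/def2-SVP in the gas phase came out 3.9 kcal/mol too low.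

Zero-point vibration comes next, with a barrier in electronic energy with zero-point energy above the reactant at its lowest located minimum at ωB97M-V/def2-TZVP//B3LYP-D3(BJ)/def2-SVP in the gas phase that comes to 27.4 kcal/mol. Enthalpy supplies a barrier in enthalpy above the reactant at its lowest located minimum at ωB97M-V/def2-TZVP//B3LYP-D3(BJ)/def2-SVP in the gas phase that comes to 27.4 kcal/mol. The harmonic treatment of free energy yields a barrier in free energy (harmonic, 1 atm) above the reactant at its lowest located minimum at ωB97M-V/def2-TZVP//B3LYP-D3(BJ)/def2-SVP in the gas phase that comes to 27.2 kcal/mol. The treatment of low modes after Grimme gives each vibration an entropy between that of a harmonic oscillator and that of a free rotor, closer to the rotor the softer the vibration, while zero-point energy and enthalpy stay harmonic. With that treatment the calculation has a barrier in free energy (low modes after Grimme, 1 atm) above the reactant at its lowest located minimum at ωB97M-V/def2-TZVP//B3LYP-D3(BJ)/def2-SVP in the gas phase that comes to 27.3 kcal/mol. The standard state comes at the end of the series, with a barrier in free energy (harmonic, 1 M) above the reactant at its lowest located minimum at ωB97M-V/def2-TZVP//B3LYP-D3(BJ)/def2-SVP in the gas phase that comes to 27.2 kcal/mol and a barrier in free energy (low modes after Grimme, 1 M) above the reactant at its lowest located minimum at ωB97M-V/def2-TZVP//B3LYP-D3(BJ)/def2-SVP in the gas phase that comes to 27.3 kcal/mol.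

The count also needs a starting point. The minimum at the reactant end of the path serves as one of its own, and from it the calculation counts a barrier in electronic energy above the minimum at the reactant end of the path at ωB97M-V/def2-TZVP//B3LYP-D3(BJ)/def2-SVP in the gas phase that comes to 28.9 kcal/mol.

The step leads to the vinylketene. The path ends with a 3.3 kcal/mol reaction energy in electronic energy between the minima at the two ends of the path at ωB97M-V/def2-TZVP//B3LYP-D3(BJ)/def2-SVP in the gas phase. The calculation also has a 2.8 kcal/mol reaction energy in electronic energy between the separate, relaxed molecules of the two sides at ωB97M-V/def2-TZVP//B3LYP-D3(BJ)/def2-SVP in the gas phase. A further figure is a 1.8 kcal/mol reaction energy in electronic energy between the minima at the two ends of the path at B3LYP-D3(BJ)/def2-SVP in the gas phase. As for where the step ends, the blind forecast of 2.0 kcal/mol for the reaction energy in electronic energy between the separate, relaxed molecules of the two sides at ωB97M-V/def2-TZVP//B3LYP-D3(BJ)/def2-SVP in the gas phase came out 0.8 kcal/mol too low, which counts as a hit.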